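In `CC(=O)[C:8]#[N+:4][O-:6].CCO[C:5]#[CH:1]>>CCO[c:5]1[o:6][n:4][c:8](C(C)=O)[cH:1]1` the bonds that have to be made are C8-C1 and O6-C5, and no bond has to break outright. As drawn, from left to right, this step is a 1,3-dipolar cycloaddition of a nitrile oxide to an alkyne. The nitrile oxide `CC(=O)[C:8]#[N+:4][O-:6]` is drawn as a chain: C8 is triply bonded to N4, and N4 is singly bonded to O6. N4 carries the formal positive charge and O6 the formal negative charge. O6 has N4 as its one neighbour. C8 carries an acetyl group, joined through the carbonyl carbon. The alkyne `CCO[C:5]#[CH:1]`, ethoxyacetylene, has its triple bond between C1 and C5. C1 carries one hydrogen. C5 carries the ethoxy group, joined through the ether oxygen. The two molecules meet end to end: C8 of the nitrile oxide meets the hydrogen-bearing C1, and O6 meets C5, the carbon with the ether oxygen on it. At the saddle point the reacting atoms form a ring of five atoms. C8-N4 and C1-C5 are drawn as triple bonds on the left and as ring bonds on the right. Neither the acetyl group nor the ethoxy group changes a bond of its own as drawn, and each stays on the same carbon from left to right. The product `CCO[c:5]1[cH:1][c:8](C(C)=O)[n:4][o:6]1` is an isoxazole, and what is new in it is the ring of five atoms closed by C8-C1 and O6-C5: C8 now bears the acetyl group, C5 bears both the ethoxy group and O6, C1 keeps its hydrogen, and the formal charges on N4 and O6 are gone. Gas phase, electronic energies, barriers from the complex of the two partners; the geometries come from B3LYP-D3(BJ)/def2-SVP. Counted from the separated molecules this step's barrier at B3LYP-D3(BJ)/def2-SVP is 0.6 kcal/mol: the two first bind to a complex 7.3 kcal/mol below them, and it is from that complex that the climb to the saddle point starts; so the barriers here count from it. The depth of the complex is no sharp number here: in a double-zeta basis close partners borrow each other's basis functions, and that lowers both the complex and the transition state by a few kcal/mol against the separated molecules. At B3LYP-D3(BJ)/def2-SVP this step's barrier is 7.9 kcal/mol, at B3LYP-D3(BJ)/def2-TZVP 8.0 kcal/mol: a move by +0.1 kcal/mol. In its class, 122 steps computed alike, the same change comes to +0.3 kcal/mol in the median and to between -0.3 kcal/mol and +0.8 kcal/mol in eight of ten: this step lies inside that span. Between B3LYP-D3(BJ)/def2-SVP and B3LYP-D3(BJ)/def2-TZVP the class's median move is small, +0.3 kcal/mol: on a next step of this class computed alike it is the allowance that counts: 0.6 kcal/mol around the barrier at B3LYP-D3(BJ)/def2-SVP with the median added, as in eight of ten or more of these steps. For this step the sum is 8.2 kcal/mol and the barrier at B3LYP-D3(BJ)/def2-TZVP 8.0 kcal/mol: 0.2 kcal/mol apart, within the allowance; without the median added the miss is 0.1 kcal/mol; this step is itself among the 122 steps counted.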